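In `CCC(=O)[N-:5][N+:9](C)=[CH2:6]`, N5 carries the propanoyl group and a formal negative charge, N9 carries a methyl group and a formal positive charge, and C6 is a methylene end joined to N9 by a double bond. In `c1cc([C:2]#[CH:8])co1`, the furan ring sits on C2 of the triple bond, and C8 is the terminal carbon, which bears a hydrogen. The step as drawn is `CCC(=O)[N-:5][N+:9](C)=[CH2:6].c1cc([C:2]#[CH:8])co1>>CCC(=O)[N:5]1[N:9](C)[CH2:6][CH:8]=[C:2]1c1ccoc1`. As drawn, from left to right, this step is a 1,3-dipolar cycloaddition of an azomethine imine to an alkyne.

Two bonds form, C6-C8 and N5-C2, and C6-N9 drops to a single bond. C8-C2, a triple bond in the alkyne, is a double bond in the product. The new ring has five members: N5, N9, C6, C8 and C2. The saddle point and the minima on both sides were optimised at B3LYP-D3(BJ)/def2-SVP, and each of the other levels is a single point on those geometries. How high is the barrier at the level of the geometries? How far does that number shift at each of the other levels? And what does the reaction energy come to at each of them?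

Unless something else is named, barriers are counted from the separated molecules and given in electronic energy, in the gas phase, at B3LYP-D3(BJ)/def2-SVP. The shifts come first, beginning with the dispersion term of the geometry's own level. At B3LYP-D3(BJ)/def2-SVP, in electronic energy, the D3(BJ) dispersion term lowers the barrier, counted from the separated molecules, by 9.9 kcal/mol. The next two levels share one name for their method and differ in basis set. From B3LYP-D3(BJ)/def2-SVP to PBE0-D3(BJ)/def2-SVP//B3LYP-D3(BJ)/def2-SVP the barrier, counted from the separated molecules, moves by 0.6 kcal/mol: the two values count as about the same; both barriers are in electronic energy in the gas phase. Next in line, from B3LYP-D3(BJ)/def2-SVP to PBE0-D3(BJ)/def2-TZVP//B3LYP-D3(BJ)/def2-SVP the barrier, counted from the separated molecules, rises by 2.0 kcal/mol; both barriers are in electronic energy in the gas phase. The remaining two levels also form a pair of this kind. From B3LYP-D3(BJ)/def2-SVP to M06-2X/6-31G(d)//B3LYP-D3(BJ)/def2-SVP the barrier, counted from the separated molecules, rises by 3.8 kcal/mol; both barriers are in electronic energy in the gas phase. The last level completes the series: from B3LYP-D3(BJ)/def2-SVP to M06-2X/6-311+G(d,p)//B3LYP-D3(BJ)/def2-SVP the barrier, counted from the separated molecules, rises by 5.1 kcal/mol; both barriers are in electronic energy in the gas phase.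

What are the barriers themselves, taken in the same order? The starting point is a barrier of 6.9 kcal/mol in electronic energy above the separated molecules at B3LYP-D3(BJ)/def2-SVP in the gas phase. The same structures carry a barrier of 16.8 kcal/mol in electronic energy above the separated molecules at B3LYP/def2-SVP//B3LYP-D3(BJ)/def2-SVP in the gas phase. The next pair of levels begins with a barrier of 6.3 kcal/mol in electronic energy above the separated molecules at PBE0-D3(BJ)/def2-SVP//B3LYP-D3(BJ)/def2-SVP in the gas phase. Its second member gives a barrier of 8.9 kcal/mol in electronic energy above the separated molecules at PBE0-D3(BJ)/def2-TZVP//B3LYP-D3(BJ)/def2-SVP in the gas phase. The last pair begins with a barrier of 10.7 kcal/mol in electronic energy above the separated molecules at M06-2X/6-31G(d)//B3LYP-D3(BJ)/def2-SVP in the gas phase. The series closes with a barrier of 12.0 kcal/mol in electronic energy above the separated molecules at M06-2X/6-311+G(d,p)//B3LYP-D3(BJ)/def2-SVP in the gas phase.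

Now the energy between the two ends of the step, in the same order of levels. The level of the geometries yields a reaction energy that comes to -63.2 kcal/mol in electronic energy between the separate, relaxed molecules of the two sides at B3LYP-D3(BJ)/def2-SVP in the gas phase. Beside it stands a reaction energy that comes to -54.2 kcal/mol in electronic energy between the separate, relaxed molecules of the two sides at B3LYP/def2-SVP//B3LYP-D3(BJ)/def2-SVP in the gas phase. The next pair of levels opens with a reaction energy that comes to -72.3 kcal/mol in electronic energy between the separate, relaxed molecules of the two sides at PBE0-D3(BJ)/def2-SVP//B3LYP-D3(BJ)/def2-SVP in the gas phase. Its second member yields a reaction energy that comes to -65.0 kcal/mol in electronic energy between the separate, relaxed molecules of the two sides at PBE0-D3(BJ)/def2-TZVP//B3LYP-D3(BJ)/def2-SVP in the gas phase. The last pair opens with a reaction energy that comes to -66.3 kcal/mol in electronic energy between the separate, relaxed molecules of the two sides at M06-2X/6-31G(d)//B3LYP-D3(BJ)/def2-SVP in the gas phase. The final level yields a reaction energy that comes to -60.4 kcal/mol in electronic energy between the separate, relaxed molecules of the two sides at M06-2X/6-311+G(d,p)//B3LYP-D3(BJ)/def2-SVP in the gas phase.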